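What sits at the reacting atoms of `CC(C)[C@@]1(C)C[C@@:3]2(C)[N:8]=[N:4][C@@H:5]1[N:2]=[N:7]2`? C3 bears a methyl group and is bonded to a methylene group. C5 bears a hydrogen and is bonded to a ring carbon that carries a methyl group and an isopropyl group; that ring carbon has the methylene group as its other neighbour.

What stands on the product side? The two molecules are `CC(C)[C@@]1(C)C[C:3](C)=[N:8][N:4]=[CH:5]1` and `[N:2]#[N:7]`.

The step drawn here, read from left to right, is a retro-Diels-Alder loss of dinitrogen from the bicyclic adduct of an azine and an alkene.

How is the reactant built? C3 and C5 are bridgeheads, joined by three bridges of two atoms each: N8 double-bonded to N4, N2 double-bonded to N7, and the methylene group with the substituted ring carbon.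

Which bonds are gone? Two bonds break, C3-N7 and N2-C5, and N2 and N7 leave as dinitrogen. N7-N2 is drawn double in the reactant and triple in the product.

What is new in the ring product? No pair of atoms that stands apart in the reactant is bonded in the product. C3-N8 rises to a double bond, C5-N4 rises to a double bond, and N4-N8 drops to a single bond. The ring product is a monocycle with six ring members: C3, N8, N4, C5, the substituted ring carbon and the methylene group.

By reaction energy is meant the difference between the separate, relaxed molecules of the two sides; electronic energies in the gas phase are used throughout; one set of geometries, optimised at B3LYP-D3(BJ)/def2-SVP, serves both levels.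

From B3LYP-D3(BJ)/def2-SVP to ωB97M-V/def2-TZVP this step's reaction energy goes from -32.1 kcal/mol to -35.7 kcal/mol: a shift of -3.6 kcal/mol.

In this class, with 538 steps counted, the same change of level shifts the reaction energy by -3.1 kcal/mol in the median, by -3.6 kcal/mol to -2.4 kcal/mol in eight of ten; this step is among those counted and lies at the lower end of that span.

With a further step of this class in hand, take 3.1 kcal/mol off its reaction energy at B3LYP-D3(BJ)/def2-SVP to estimate the one at ωB97M-V/def2-TZVP, usually to within 0.7 kcal/mol, that span's farthest reach from its median; the margin is on the shift between the two levels alone, not on how accurate either level is.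

Worked on this step, -32.1 kcal/mol less 3.1 kcal/mol makes -35.2 kcal/mol; at ωB97M-V/def2-TZVP the calculation gives -35.7 kcal/mol, 0.5 kcal/mol away, inside the margin.

How often such an estimate holds was counted on some computed cases of the class; for further cases it may hold less often.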